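Right, the structures come first. I start from the drawn reaction: `O=C(C(F)(F)F)/[CH:9]=[S+:8]/[O-:6].CC(=O)OCC[C:1]#[CH:7]>>CC(=O)OCC[C:1]1=[CH:7][O:6][S:8][C@H:9]1C(=O)C(F)(F)F`. C9 carries one hydrogen and a carbonyl group, and that carbonyl carbon bears the trifluoromethyl group. C9 is double-bonded to S8, which holds the formal plus charge, and S8 is joined to O6, which holds the formal minus charge. In the alkyne, C7 is the terminal carbon with its one hydrogen. C1 carries a chain of two methylene groups that ends in the acetate ester group. Two new bonds must form, C9-C1 and O6-C7. The drawn product has a ring of five atoms: C1, C7, O6, S8 and C9. C9-S8 drops to a single bond. C1-C7 is a triple bond on the left and a double bond on the right.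

As drawn, from left to right, this step is a 1,3-dipolar cycloaddition of a sulfine (a thiocarbonyl oxide) to an alkyne. This sulfine has two forms, and this step starts from the one with the larger group on carbon across from the oxygen; its barrier and reaction energy count from that form alone.

What do I call the barrier of this step? How high is it, and from which starting point do I count? I fix my convention now: the level is ωB97M-V/def2-TZVP//B3LYP-D3(BJ)/def2-SVP in the gas phase, the energies are given in electronic energy and a barrier is counted from the separated molecules, unless something else is named. I take the bare electronic energy as my base, and the calculation gives a barrier of 23.9 kcal/mol at ωB97M-V/def2-TZVP//B3LYP-D3(BJ)/def2-SVP in the gas phase, in electronic energy, above the separated molecules.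

Now I go through the kinds of energy one at a time. Zero-point energy comes in next, and I write down a barrier of 25.1 kcal/mol at ωB97M-V/def2-TZVP//B3LYP-D3(BJ)/def2-SVP in the gas phase, in electronic energy with zero-point energy, above the separated molecules. Enthalpy is the next kind, with a barrier of 24.5 kcal/mol at ωB97M-V/def2-TZVP//B3LYP-D3(BJ)/def2-SVP in the gas phase, in enthalpy, above the separated molecules. Then comes free energy, and the step carries a barrier of 39.0 kcal/mol at ωB97M-V/def2-TZVP//B3LYP-D3(BJ)/def2-SVP in the gas phase, in free energy (harmonic, 1 atm), above the separated molecules. The low modes get their own treatment, and I note a barrier of 39.9 kcal/mol at ωB97M-V/def2-TZVP//B3LYP-D3(BJ)/def2-SVP in the gas phase, in free energy (low modes after Grimme, 1 atm), above the separated molecules. One thing remains. The standard state of a free energy for dissolved molecules is the fixed reference concentration to which that free energy refers. On that footing the harmonic free energy comes to a barrier of 37.1 kcal/mol at ωB97M-V/def2-TZVP//B3LYP-D3(BJ)/def2-SVP in the gas phase, in free energy (harmonic, 1 M), above the separated molecules. The low modes after Grimme on the same footing bring me to a barrier of 38.0 kcal/mol at ωB97M-V/def2-TZVP//B3LYP-D3(BJ)/def2-SVP in the gas phase, in free energy (low modes after Grimme, 1 M), above the separated molecules.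

Now I move the starting point. The two partners form a complex, and that minimum at the reactant end of the path is a zero of its own. From that complex I read a barrier of 31.0 kcal/mol at ωB97M-V/def2-TZVP//B3LYP-D3(BJ)/def2-SVP in the gas phase, in electronic energy, above the complex of the two partners. Free energy from the same complex stands at a barrier of 33.1 kcal/mol at ωB97M-V/def2-TZVP//B3LYP-D3(BJ)/def2-SVP in the gas phase, in free energy (harmonic, 1 M), above the complex of the two partners. How far apart do the two zeros lie? Counted from the complex of the two partners the barrier in electronic energy at B3LYP-D3(BJ)/def2-SVP in the gas phase is 11.6 kcal/mol higher than counted from the separated molecules. One caution: in a basis of this size each partner borrows the other's basis functions once the two are close, which lowers the complex and the transition state by a few kcal/mol against the separated molecules (basis-set superposition).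

Where does the step lead? The path ends at the product. The step has a reaction energy of -45.4 kcal/mol at ωB97M-V/def2-TZVP//B3LYP-D3(BJ)/def2-SVP in the gas phase, in electronic energy, between the minima at the two ends of the path. It also has a reaction energy of -52.9 kcal/mol at B3LYP-D3(BJ)/def2-SVP in the gas phase, in electronic energy, between the minima at the two ends of the path.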